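The one bond that has to be made in `Cc1cc(Br)c[n:9][c:2]1[N:7]=[N+:3]=[N-:1]>>Cc1cc(Br)c[n:9]2[c:2]1[n:7][n:3][n:1]2` is N9-N1, and no bond has to be broken outright. N7 is the azide nitrogen attached to C2, N9 is the ring nitrogen next to C2, and N1 is the terminal nitrogen of the azide chain. The new bond joins the two ends of the path N9, C2, N7, N3, N1. The product has a five-membered ring fused to the six-membered one, and the methyl group and the bromine stay in their places. C2-N7 gains double-bond character, and N7-N3 loses some. N3-N1 is drawn double in the azide and stands inside the new ring in the product. As drawn, from left to right, this step is an azide-tetrazole ring closure.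

How high is the saddle point between these two structures, and how does the quoted number depend on the kind of energy, on the level of theory and on the medium? One saddle point can carry several correct numbers, so the setting has to be named. The setting, unless another is named: electronic energy, ωB97M-V/def2-TZVP//B3LYP-D3(BJ)/def2-SVP, the gas phase, with a barrier measured from the reactant at its lowest located minimum. For the bare electronic energy, the calculation finds a 20.1 kcal/mol barrier in electronic energy above the reactant at its lowest located minimum at ωB97M-V/def2-TZVP//B3LYP-D3(BJ)/def2-SVP in the gas phase.

The kinds of energy can now be taken in turn. Including the vibrational zero point leads to a 19.5 kcal/mol barrier in electronic energy with zero-point energy above the reactant at its lowest located minimum at ωB97M-V/def2-TZVP//B3LYP-D3(BJ)/def2-SVP in the gas phase. The next kind brings in the thermal terms, and the saddle point then stands at a 19.0 kcal/mol barrier in enthalpy above the reactant at its lowest located minimum at ωB97M-V/def2-TZVP//B3LYP-D3(BJ)/def2-SVP in the gas phase. On the geometries' own level, going from electronic energy to enthalpy at B3LYP-D3(BJ)/def2-SVP in the gas phase lowers the barrier, counted from the reactant at its lowest located minimum, by 1.1 kcal/mol. The free energy of activation is the free-energy difference between the transition state and the reactant, the quantity that enters the rate of a step. Its harmonic value is a 20.4 kcal/mol barrier in free energy (harmonic, 1 atm) above the reactant at its lowest located minimum at ωB97M-V/def2-TZVP//B3LYP-D3(BJ)/def2-SVP in the gas phase. Treating the low modes separately yields a 20.1 kcal/mol barrier in free energy (low modes after Grimme, 1 atm) above the reactant at its lowest located minimum at ωB97M-V/def2-TZVP//B3LYP-D3(BJ)/def2-SVP in the gas phase. Moving to the molar standard state leads to a 20.4 kcal/mol barrier in free energy (harmonic, 1 M) above the reactant at its lowest located minimum at ωB97M-V/def2-TZVP//B3LYP-D3(BJ)/def2-SVP in the gas phase and to a 20.1 kcal/mol barrier in free energy (low modes after Grimme, 1 M) above the reactant at its lowest located minimum at ωB97M-V/def2-TZVP//B3LYP-D3(BJ)/def2-SVP in the gas phase.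

What happens when the structures stay fixed and the method for the energy changes? Side by side, on the geometries optimised at B3LYP-D3(BJ)/def2-SVP, the saddle point's and those of the minima on both sides, the barrier in electronic energy above the reactant at its lowest located minimum in the gas phase comes to 20.7 kcal/mol at B3LYP-D3(BJ)/def2-SVP, 21.4 kcal/mol at M06-2X/6-31G(d), 20.9 kcal/mol at PBE0-D3(BJ)/def2-SVP, 20.0 kcal/mol at PBE0-D3(BJ)/def2-TZVP and 20.1 kcal/mol at ωB97M-V/def2-TZVP. Each of these can be set against the level of the geometries themselves. Going from B3LYP-D3(BJ)/def2-SVP to M06-2X/6-31G(d)//B3LYP-D3(BJ)/def2-SVP, in electronic energy in the gas phase, moves the barrier, counted from the reactant at its lowest located minimum, by 0.7 kcal/mol: the two values count as about the same. Two further comparisons use the same reference. Going from B3LYP-D3(BJ)/def2-SVP to PBE0-D3(BJ)/def2-SVP//B3LYP-D3(BJ)/def2-SVP, in electronic energy in the gas phase, moves the barrier, counted from the reactant at its lowest located minimum, by 0.2 kcal/mol: the two values count as about the same. Going from B3LYP-D3(BJ)/def2-SVP to PBE0-D3(BJ)/def2-TZVP//B3LYP-D3(BJ)/def2-SVP, in electronic energy in the gas phase, moves the barrier, counted from the reactant at its lowest located minimum, by 0.7 kcal/mol: the two values count as about the same.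

Continuum media come last, beginning with the first of two solvents. The barrier, counted from the reactant at its lowest located minimum, moves by 1.0 kcal/mol on the way from the gas phase into a conductor-like polarizable continuum model of acetonitrile, at B3LYP-D3(BJ)/def2-SVP, in electronic energy: the two values count as about the same. The second model of that solvent comes next. The barrier, counted from the reactant at its lowest located minimum, falls by 1.7 kcal/mol on the way from the gas phase into the SMD (solvation model based on density) continuum model of acetonitrile, at B3LYP-D3(BJ)/def2-SVP, in electronic energy. The other solvent is treated with the same pair of models. The barrier, counted from the reactant at its lowest located minimum, moves by 0.5 kcal/mol on the way from the gas phase into a conductor-like polarizable continuum model of toluene, at B3LYP-D3(BJ)/def2-SVP, in electronic energy: the two values count as about the same. For its second model, the barrier, counted from the reactant at its lowest located minimum, falls by 1.1 kcal/mol on the way from the gas phase into the SMD (solvation model based on density) continuum model of toluene, at B3LYP-D3(BJ)/def2-SVP, in electronic energy.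

Where does the step lead, once the ring has closed? The step has a reaction energy that comes to 2.1 kcal/mol in electronic energy between the minima at the two ends of the path at B3LYP-D3(BJ)/def2-SVP in the gas phase. It also shows a reaction energy that comes to -4.0 kcal/mol in electronic energy between the minima at the two ends of the path at ωB97M-V/def2-TZVP//B3LYP-D3(BJ)/def2-SVP in the gas phase.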